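`O=c1o[cH:5][cH:6][cH:9][cH:2]1.C[Si](C)(C)O[CH:4]=[CH2:3]>>C[Si](C)(C)O[C@@H:4]1[C@@H:5]2OC(=O)[C@@H:2]([CH:9]=[CH:6]2)[CH2:3]1`

`O=c1o[cH:5][cH:6][cH:9][cH:2]1.C1CC1[CH:4]=[CH2:3]>>O=C1O[C@H:5]2[CH:6]=[CH:9][C@@H:2]1[CH2:3][C@H:4]2C1CC1`

Each of the two reactions drawn here, read from left to right, is a Diels-Alder reaction of a 2-pyrone with an alkene.

Both reactions start from the same diene, the pyrone: a six-membered ring of five carbons and one oxygen, with a carbonyl group on a carbon next to the ring oxygen. C5 is the ring carbon bonded to the ring oxygen, and C2 is the ring carbon bonded to the carbonyl carbon. The partner in both is an alkene with a bare methylene end, C3, double-bonded to C4, and C4 carries one group. In each reaction two bonds form, C2-C3 and C5-C4, and no bond breaks. C3-C4 drops to a single bond, as do C2-C9 and C6-C5, and C9-C6 rises to a double bond. The one group that changes sits on C4, an atom that gains a bond: in the trimethylsiloxy member it is a trimethylsiloxy group, tied to C4 through its oxygen, and in the cyclopropyl member it is a cyclopropyl ring, tied to C4 through a ring carbon. Each product is a bridged lactone: C2 and C5 are the bridgeheads, joined by three two-atom bridges, the ester link, C9-C6 and C3-C4. The changed group stays on C4, next to bridgehead C5.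

Every barrier below is an electronic energy in the gas phase; the zero of both barriers is the separated molecules; no lower barrier is named where the two lie within 1.0 kcal/mol; the geometries come from B3LYP-D3(BJ)/def2-SVP for both levels. At B3LYP-D3(BJ)/def2-SVP, the trimethylsiloxy member has a barrier of 17.1 kcal/mol and the cyclopropyl member one of 17.6 kcal/mol; the gap, 0.5 kcal/mol, is too close to call. At ωB97M-V/def2-TZVP the barrier is 23.8 kcal/mol for the trimethylsiloxy member and 21.5 kcal/mol for the cyclopropyl member: the cyclopropyl member has the lower one, by 2.3 kcal/mol. The change from B3LYP-D3(BJ)/def2-SVP to ωB97M-V/def2-TZVP moves the trimethylsiloxy member's barrier by +6.7 kcal/mol and the cyclopropyl member's by +3.9 kcal/mol; taken as the cyclopropyl member's barrier less the trimethylsiloxy member's, the gap is +0.5 kcal/mol at B3LYP-D3(BJ)/def2-SVP and -2.3 kcal/mol at ωB97M-V/def2-TZVP, a move of 2.8 kcal/mol. Over 178 counted pairs, made of 125 reactions of this class, 4.4 kcal/mol is the median size of a barrier's move and 0.5 kcal/mol that of a gap's; eight of ten gaps move by 1.1 kcal/mol or less; 128 of the pairs have a gap that is called at B3LYP-D3(BJ)/def2-SVP: at ωB97M-V/def2-TZVP the order is kept in 114 of these, turned round in 1 and too close to call in 13; this pair is among those counted. Should a further pair of this class come up, the gap at B3LYP-D3(BJ)/def2-SVP carries over to ωB97M-V/def2-TZVP as it is, within 1.1 kcal/mol in eight cases of ten; against a gap's 0.5 kcal/mol, a barrier's own median move is 4.4 kcal/mol: twice as much or more; none of these numbers says how accurate either level is. Here the gap moves by 2.8 kcal/mol and so lies beyond the 1.1 kcal/mol that eight of ten keep; too close to call at B3LYP-D3(BJ)/def2-SVP, the pair's order is called at ωB97M-V/def2-TZVP: the cyclopropyl member has the lower barrier.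

How often such an estimate holds was counted on some computed cases of the class; for further cases it may hold less often.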